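`C[S@@+:4]([CH2-:5])[CH2:7][CH2:2]c1ccc(Br)cc1`

What sits on the reacting atoms? S4 carries the formal positive charge and three carbons: a methyl group, the methylene C5 with the formal negative charge, and the methylene C7. C7 is bonded to C2, and C2 bears H2, one further hydrogen and a benzene ring with a bromine para to the chain.

The step as drawn is `C[S@@+:4]([CH2-:5])[CH2:7][CH2:2]c1ccc(Br)cc1>>C[S:4][CH3:5].Brc1ccc([CH:2]=[CH2:7])cc1`.

As drawn, from left to right, this step is an alpha',beta elimination of a free sulfonium ylide over five centres, the ylide carbon taking the beta hydrogen, giving an alkene and a sulfide.

Which atoms take part? The five centres are C5, S4, C7, C2 and H2, named here along the chain that links them.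

What stands on the product side? There are two separate molecules. One is the sulfide `C[S:4][CH3:5]`, dimethyl sulfide, in which S4 is neutral and bonded to two methyl groups, C5 being one of them. The other is the alkene `[CH2:7]=[CH:2]c1ccc(Br)cc1`, para-bromostyrene, in which C2 carries the ring and one hydrogen, and C7 carries two hydrogens.

Which bonds differ between the two sides? H2 passes from C2 to C5: H2-C5 is a new bond, and H2-C2 is lost. C7-S4 breaks. C2-C7 rises to a double bond.

Reaction energies are differences between the separate, relaxed molecules of the two sides; the energies are electronic, in the gas phase; the two levels differ in how the energy is computed, not in the structures: the geometries are those of B3LYP-D3(BJ)/def2-SVP.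

From B3LYP/def2-SVP to B3LYP-D3(BJ)/def2-SVP this step's reaction energy goes from -40.1 kcal/mol to -32.7 kcal/mol; that is a shift of +7.4 kcal/mol.

Over 50 counted steps of this class, the shift has its median at +7.3 kcal/mol; +5.0 kcal/mol to +9.6 kcal/mol holds eight of ten; this step, one of those counted, lies inside that span.

For a further step of this class, the estimate of the reaction energy at B3LYP-D3(BJ)/def2-SVP is the value at B3LYP/def2-SVP plus 7.3 kcal/mol, allowing 2.3 kcal/mol, that span's farthest reach from its median; the margin tells how well the one level can stand in for the other in this class, not how accurate either is.

Applied to this step, the rule turns -40.1 kcal/mol into -32.8 kcal/mol (plus 7.3 kcal/mol); at B3LYP-D3(BJ)/def2-SVP the calculation gives -32.7 kcal/mol; the difference, 0.1 kcal/mol, is inside the margin.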